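For the step `C[C:9]1=[C:6](O)[C:8](=O)[C:2](C)(C)C1>>C[C:9]1([C:6](O)=[C:8]=O)C[C:2]1(C)C`, how high is the barrier, how long are the two bonds that form and break at the transition state, and where along the path does that transition state sit?

The forecaster could see the structures and the list of bonds that change; it could see no number of the calculation. The reactant `C[C:9]1=[C:6](O)[C:8](=O)[C:2](C)(C)C1` is a five-membered ring of C9, C6, C8, C2 and one methylene carbon. C9 bears a methyl group and is double-bonded to C6, C6 bears the hydroxy group, C8 is the ketone carbon, and C2 carries two methyl groups and is joined to the methylene carbon. The product `C[C:2]1(C)C[C:9]1(C)[C:6](O)=[C:8]=O` has a three-membered ring of C9, C2 and that same methylene carbon. C9 there also holds an open chain in which C6 bears the hydroxy group and C8 is doubly bonded to both C6 and its oxygen. Reading the two drawings side by side, C2-C9 forms and C2-C8 breaks, while C8-C6 rises to a double bond and C6-C9 drops to a single bond.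

The forecaster pictured the step as a shift of the saturated carbon C2 from C8 to C9 across an enone-like unit. It reasoned that concerted versions of such a shift should be electronically disfavored, so the transition state should have strong diradical character. The forecaster judged that a tertiary center at C2 and a delocalized acyl center at C8 would both be stabilized and that this alone would keep the step accessible. The forecaster assumed that the conjugated ring would be traded for a three-membered ring and a cumulated unit, which would leave the product less stable than the reactant. The forecaster concluded that an uphill step should have a late transition state. The forming C2-C9 bond was expected to be rather short there and the breaking C2-C8 bond well extended. The two partial bonds were expected to be unequal, with C2-C8 somewhat longer than C2-C9. The forecaster reasoned that the barrier would be that of a stretched diradical which must also bend the chain into a three-membered ring.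

Now to the calculation. For everything that follows, energies are given in electronic energy at ωB97M-V/def2-TZVP//B3LYP-D3(BJ)/def2-SVP in the gas phase, unless something else is named, and a barrier is counted from the minimum at the reactant end of the path. Turning to the path, the path has a single stage. The two ends of that path are separated by a 52.6 kcal/mol reaction energy in electronic energy between the minima at the two ends of the path at ωB97M-V/def2-TZVP//B3LYP-D3(BJ)/def2-SVP in the gas phase. The saddle point between them stands at a 94.1 kcal/mol barrier in electronic energy above the minimum at the reactant end of the path at ωB97M-V/def2-TZVP//B3LYP-D3(BJ)/def2-SVP in the gas phase. The blind forecast of 56.0 kcal/mol for the barrier in electronic energy above the minimum at the reactant end of the path at ωB97M-V/def2-TZVP//B3LYP-D3(BJ)/def2-SVP in the gas phase lies 38.1 kcal/mol under the calculated value.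

The geometry answers the question of the lengths. For the new bond, the optimised structures have C2-C9 measuring 1.54 Å at the product end of the path and C2-C9 measuring 2.05 Å at the transition state. The forecast of 2.00 Å for C2-C9 is 0.05 Å shorter than the calculated value and counts as a hit. For the old bond, the computed structures have C2-C8 measuring 1.53 Å at the reactant end of the path and C2-C8 measuring 2.40 Å at the transition state. The forecast of 2.30 Å for C2-C8 is 0.10 Å shorter than the calculated value and counts as a hit.

What remains is the electronic description of the saddle point, and here the charges are IAO charges and the bond orders are of Wiberg's kind, in the IAO basis, at B3LYP-D3(BJ)/def2-SVP. The calculation assigns C2 with a charge of 0.01 e at the reactant end of the path and C2 with a charge of 0.02 e at the transition state. The ketone carbon appears as C8 with a charge of 0.33 e at the reactant end of the path and C8 with a charge of 0.29 e at the transition state. The ring carbon that receives the new bond appears as C9 with a charge of 0.00 e at the reactant end of the path and C9 with a charge of 0.08 e at the transition state.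

The bond orders speak to the position along the path. The saddle point carries a C2-C9 bond order of 0.48 and a C2-C8 bond order of 0.22. In the chain that runs from C8 through C6 to C9, the computed structure has a C8-C6 bond order of 1.53 and a C6-C9 bond order of 1.12. Measured against the two ends of the path, C2-C9 has made 52% of its change in bond order, and C2-C8 has made 77% of its change in bond order. The two forming and breaking bonds have made 65% of their change in bond order on average. The blind forecast that the transition state would be late holds: this is a late transition state.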